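`O=c1o[c:6](C(F)(F)F)[cH:7][cH:3][cH:9]1.CO[C:10]#[CH:4]>>CO[C:10]1=[CH:4][C@@H:9]2C(=O)O[C@@:6]1(C(F)(F)F)[CH:7]=[CH:3]2`

`CO[c:6]1[cH:7][cH:3][cH:9]c(=O)[o:5]1.CO[C:10]#[CH:4]>>CO[C@@:6]12[CH:7]=[CH:3][C@@H:9](C(=O)[O:5]1)[CH:4]=[C:10]2OC`

As drawn, from left to right, either reaction is a Diels-Alder reaction of a 2-pyrone with an alkyne.

Single change between the two: the group on C6 of the pyrone, trifluoromethyl in the trifluoromethyl member, methoxy in the methoxy member. Everything else in the drawings is shared. The pyrone is a six-membered ring holding one ring oxygen and a ring carbonyl. Walking round it: C6 is bonded to the ring oxygen, then come C7 and C3, then C9, which is bonded to the carbonyl carbon. The partner in both members is methoxyacetylene, a terminal alkyne: C10 carries its own methoxy group, C4 carries a hydrogen.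

Two bonds form, C9-C4 and C6-C10, and no bond breaks in either drawing. Inside the pyrone ring, C9-C3 drops to a single bond, C7-C6 drops to a single bond, and C3-C7 rises to a double bond. C4-C10 is a triple bond in the alkyne and a double bond in the product.

Placement of the changed group, worth writing down: it stands on a reacting atom. C6 is one end of the new bond C6-C10. In the methoxy member, C6 carries two oxygens, O5 of the ring and the oxygen of the methoxy group.

Products: each member gives a bridged bicyclic lactone with bridgeheads C6 and C9. Three bridges join them: the lactone unit, the C3-C7 double bond and the C4-C10 double bond.

Two barriers that lie 1.0 kcal/mol or less apart count as too close to call; the zero of both barriers is the separated molecules; the geometries come from B3LYP-D3(BJ)/def2-SVP for both kinds of energy, the harmonic frequencies from the same level; every barrier below is computed at B3LYP-D3(BJ)/def2-SVP in the gas phase; a free energy here means 298.15 K and an ideal gas at 1 atm for every molecule; the free energy, unlike the electronic energy, counts that two separate molecules give up free motion to reach one saddle point.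

The barriers in electronic energy are 18.0 kcal/mol for the trifluoromethyl member and 19.4 kcal/mol for the methoxy member: the two lie 1.4 kcal/mol apart, and the trifluoromethyl member has the lower barrier.

In free energy, the trifluoromethyl member has a barrier of 31.7 kcal/mol and the methoxy member one of 33.4 kcal/mol; between the two lies a gap of 1.7 kcal/mol, the trifluoromethyl member being the lower.

With the change of the kind of energy the trifluoromethyl member's barrier moves by +13.7 kcal/mol and the methoxy member's by +14.0 kcal/mol; with its sign, as the methoxy member's barrier less the trifluoromethyl member's, the gap reads +1.4 kcal/mol and then +1.7 kcal/mol: a move of 0.3 kcal/mol.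

Over 533 counted pairs, made of 315 reactions of this class, the sizes of the moves have these medians: 13.3 kcal/mol for a barrier, 0.6 kcal/mol for a gap; for eight of ten gaps the move is 1.9 kcal/mol or less; of the 344 pairs whose gap is called in electronic energy, the order in free energy is the same in 265, the reverse in 4 and too close to call in 75; this pair is among those counted.

If a further pair of this class is in question, what the gap is in electronic energy serves as the estimate in free energy, and eight of ten stay within 1.9 kcal/mol of that; against a gap's 0.6 kcal/mol, a barrier's own median move is 13.3 kcal/mol: twice as much or more; how true the harmonic treatment is lies outside these numbers.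

This pair's gap moves by 0.3 kcal/mol, within the allowance of 1.9 kcal/mol; the pair's order holds: the trifluoromethyl member has the lower barrier in electronic energy and in free energy.

How often such an estimate holds was counted on some computed cases of the class; for further cases it may hold less often.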